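Bonds to make and break in `Br[C:4]([CH:2]=[CH2:3])=[CH2:1].COC[C:9](C)=[S:5]>>COC[C@@:9]1(C)[CH2:1][C:4](Br)=[CH:2][CH2:3][S:5]1`: C1-C9 and C3-S5 are the two to make, and the list of bonds to break stays empty. As drawn, from left to right, this step is a hetero-Diels-Alder reaction of a diene with a thiocarbonyl compound. The diene is `[CH2:3]=[CH:2][C:4](=[CH2:1])Br`, a chain running C1, C4, C2, C3, with a methylene group at each end. Bromine stands on C4, the inner carbon next to C1, and C2 carries a hydrogen. The thiocarbonyl partner is `COC[C:9](C)=[S:5]`: S5 is double-bonded to C9, and C9 bears a methyl group and a methoxymethyl group. The methylene carbon C1 bonds to C9, and the other methylene carbon, C3, bonds to S5. C1-C4 drops to a single bond, C2-C3 drops to a single bond, and C4-C2 rises to a double bond. C9-S5 drops to a single bond. New in `COC[C@@:9]1(C)[CH2:1][C:4](Br)=[CH:2][CH2:3][S:5]1` is a six-membered ring with one sulfur atom. C9 is now a stereocentre bearing S5, C1, the methyl group and the methoxymethyl group, and S5 now bears C3 and C9. Electronic energies in the gas phase, barriers from the separated molecules; both levels on geometries from B3LYP-D3(BJ)/def2-SVP. Between M06-2X/def2-TZVP and ωB97M-V/def2-TZVP this step's barrier moves by +0.9 kcal/mol: from 9.0 kcal/mol to 9.9 kcal/mol. The median move among 148 steps of its class computed alike is +0.6 kcal/mol; the middle eight tenths reach from -0.5 kcal/mol to +1.2 kcal/mol: this step lies inside that span. The class's median move, +0.6 kcal/mol, is smaller than the allowance, so it is the allowance that counts; what carries over to a next step computed alike is the barrier at M06-2X/def2-TZVP plus the class's median, with an allowance of 1.1 kcal/mol, as an estimate of the barrier at ωB97M-V/def2-TZVP: the sum lay that near in eight of ten or more of the steps counted. If nothing is added, this step's barrier at M06-2X/def2-TZVP is 0.9 kcal/mol off the one at ωB97M-V/def2-TZVP; the sum with the median, 9.6 kcal/mol, is 0.3 kcal/mol off, within the allowance. The 148 steps counted do not include this step.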